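`COC[CH2:1]/[CH:9]=[CH:3]\[CH:2]=[CH:10]/[CH:7]=[CH2:8]>>COC/[CH:1]=[CH:9]/[CH:3]=[CH:2]\[CH:10]=[CH:7]/[CH3:8]`

`Fc1ccc([CH2:1]/[CH:9]=[CH:3]\[CH:2]=[CH:10]/[CH:7]=[CH2:8])cc1>>Fc1ccc(/[CH:1]=[CH:9]/[CH:3]=[CH:2]\[CH:10]=[CH:7]/[CH3:8])cc1`

Each of the two reactions drawn here, read from left to right, is a [1,7]-sigmatropic hydrogen shift.

Both members share one open chain of seven carbons, running C1, C9, C3, C2, C10, C7 and C8 in that sequence. In each reactant C1 is a saturated carbon carrying H1, the double bonds of the chain are C9-C3, C2-C10 and C7-C8, and C8 is a terminal methylene carbon. In both reactions H1-C8 forms and H1-C1 breaks, so H1 passes from one end of the chain to the other. Along the chain, C1-C9, C3-C2 and C10-C7 each rise to a double bond, while C9-C3, C2-C10 and C7-C8 each drop to a single bond. The one group that differs stands on C1, directly on the atom whose bond to H1 breaks. In the methoxymethyl member C1 carries a methylene carbon joined through oxygen to a methyl group. In the 4-fluorophenyl member C1 carries a benzene ring, with fluorine on the ring carbon opposite the one bonded to C1. Each product is an open triene in which C1 is doubly bonded to C9 and keeps its group, and C8 is a methyl carbon carrying the former H1.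

The kind of energy and the medium stay the same throughout: electronic energy, in the gas phase; either member's barrier starts from the reactant at its lowest located minimum; the geometries come from B3LYP-D3(BJ)/def2-SVP for both levels; at 1.0 kcal/mol or less a gap counts as too close to call.

For the methoxymethyl member the barrier at B3LYP-D3(BJ)/def2-SVP is 19.9 kcal/mol, for the 4-fluorophenyl member it is 18.2 kcal/mol; the gap is 1.7 kcal/mol, and the lower barrier is the 4-fluorophenyl member's.

At ωB97M-V/def2-TZVP the barrier is 26.4 kcal/mol for the methoxymethyl member and 25.2 kcal/mol for the 4-fluorophenyl member; the gap is 1.2 kcal/mol, and the lower barrier is the 4-fluorophenyl member's.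

From B3LYP-D3(BJ)/def2-SVP to ωB97M-V/def2-TZVP the methoxymethyl member's barrier moves by +6.5 kcal/mol and the 4-fluorophenyl member's by +7.0 kcal/mol; with its sign, as the 4-fluorophenyl member's barrier less the methoxymethyl member's, the gap reads -1.7 kcal/mol and then -1.2 kcal/mol: a move of 0.5 kcal/mol.

Among 164 counted pairs that 66 reactions of the class form, barriers move by 6.2 kcal/mol in the median, gaps by 0.5 kcal/mol, each taken without its sign; in eight of ten pairs the gap moves by 0.8 kcal/mol at most; among the 102 pairs with a called gap at B3LYP-D3(BJ)/def2-SVP the order is the same at ωB97M-V/def2-TZVP for 79, the other way round for none and too close to call for 23; this pair is among those counted.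

For a further pair of this class, carry the gap over from B3LYP-D3(BJ)/def2-SVP to ωB97M-V/def2-TZVP unchanged and allow 0.8 kcal/mol, which covers eight cases of ten; against a gap's 0.5 kcal/mol, a barrier's own median move is 6.2 kcal/mol: twice as much or more; these numbers are on the change of level alone, not on how true either level is.

The gap of this pair moves by 0.5 kcal/mol, which lies within the 0.8 kcal/mol that covers eight cases of ten; the pair's order holds: the 4-fluorophenyl member has the lower barrier at B3LYP-D3(BJ)/def2-SVP and at ωB97M-V/def2-TZVP.

How often such an estimate holds was counted on some computed cases of the class; for further cases it may hold less often.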